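`CC[C:7](C)=[N+:9]=[N-:5].OC[C:2]#[CH:3]`

Bonds to make, bonds to break: read C7-C3 and N5-C2 off this drawing, `CC[C:7](C)=[N+:9]=[N-:5].OC[C:2]#[CH:3]>>CC[C@:7]1(C)[N:9]=[N:5][C:2](CO)=[CH:3]1`. As drawn, from left to right, this step is a 1,3-dipolar cycloaddition of a diazo compound to an alkyne.

What are the two molecules? On the left stands the diazo compound, `CC[C:7](C)=[N+:9]=[N-:5]`. Its C7 carries a methyl group and an ethyl group and is joined by a double bond to N9, which bears the formal plus charge. N9 is joined in turn to the end nitrogen N5, which bears the formal minus charge. So you have a chain of three atoms: C7, N9, N5. The partner is propargyl alcohol, `[CH:3]#[C:2]CO`, a terminal alkyne: C3 carries the hydrogen, and C2 carries the hydroxymethyl group.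

Which atom meets which? C7 takes C3, the alkyne end with the hydrogen, and N5 takes C2, the end with the hydroxymethyl group. So C7-C3 forms and N5-C2 forms, and no bond breaks as drawn. What becomes of the old bonds? C7-N9 drops to a single bond, and the triple bond C3-C2 drops to a double bond. N9-N5 is drawn as a double bond on both sides of the arrow. At the saddle point the reacting atoms form a ring of five atoms.

And the product, `CC[C@@:7]1(C)[CH:3]=[C:2](CO)[N:5]=[N:9]1`? It holds a new five-membered ring, and the formal charges on N9 and N5 are gone. C7 now bears the methyl group, the ethyl group, N9 and C3, and it is a stereocentre, drawn with one configuration.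

The geometries come from B3LYP-D3(BJ)/def2-SVP; the barriers, electronic energies in the gas phase, count from the separated molecules. From M06-2X/def2-TZVP to ωB97M-V/def2-TZVP this step's barrier goes from 10.4 kcal/mol to 8.9 kcal/mol: by -1.5 kcal/mol. Over 226 steps of the class, computed alike, that change has a median of -1.9 kcal/mol; its middle eight tenths run from -2.4 kcal/mol to -1.4 kcal/mol: this step lies inside that span. In eight of ten or more of these steps the class's median, added to the barrier at M06-2X/def2-TZVP, gave the barrier at ωB97M-V/def2-TZVP to within 0.5 kcal/mol: on a next step of the class computed alike allow for that much. On this step itself 10.4 kcal/mol with the median added gives 8.5 kcal/mol, 0.4 kcal/mol from the 8.9 kcal/mol at ωB97M-V/def2-TZVP: within that allowance.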